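A: On seeing `CC(C)(C)/[N:1]=[CH:3]/[C:7](C)=[C:2](/C)[CH3:5]>>CC(C)(C)[NH:1]/[CH:3]=[C:7](/C)[C:2](C)=[CH2:5]`, the forecaster thought of a single hydrogen in motion. As drawn, from left to right, this step is a [1,5] sigmatropic shift of hydrogen from a methyl group, cis to the imine carbon and facing the lone pair of nitrogen, to the nitrogen of a 1-azadiene, giving a dienamine.

B: What can anyone read off the drawing?

A: C5 is a methyl carbon on C2, C2 is double-bonded to C7, C7 is joined to C3, and C3 is double-bonded to N1, which carries the tert-butyl group. H5-C5 breaks and H5-N1 forms. C5-C2 rises to a double bond and C7-C3 rises to a double bond. C2-C7 drops to a single bond and C3-N1 drops to a single bond.

B: And how did the forecaster imagine the path?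

A: The forecaster pictured H5, C5, C2, C7, C3 and N1 as one cyclic array. The hydrogen would cross that array while the double bonds shifted over by one bond.

B: What about the height of the barrier?

A: The forecaster reasoned that nitrogen would accept the hydrogen better than carbon because of its lone pair and greater basicity. That should place the barrier beneath that of the all-carbon analogue. The forecaster judged that the shift would still have to pay for stretching a strong carbon-hydrogen bond. The forecaster guessed one figure for the barrier from those two thoughts.

B: And the shape of the transition state?

A: The forecaster reasoned that trading an imine double bond for an enamine and a conjugated diene would be roughly thermoneutral to slightly uphill. The hydrogen transfer should then be nearly symmetric, with the hydrogen roughly midway between C5 and N1. The forecaster guessed a length for each of the two bonds to H5 and concluded that the transition state would be central.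

B: Now the calculation. Which energy comes first?

A: For every figure from here on, energies are given in electronic energy at ωB97M-V/def2-TZVP//B3LYP-D3(BJ)/def2-SVP in the gas phase and a barrier is counted from the minimum at the reactant end of the path, unless something else is named. The calculation gives a 27.5 kcal/mol barrier above the minimum at the reactant end of the path, in electronic energy at ωB97M-V/def2-TZVP//B3LYP-D3(BJ)/def2-SVP in the gas phase. The blind forecast of 32.0 kcal/mol for the barrier in electronic energy above the minimum at the reactant end of the path at ωB97M-V/def2-TZVP//B3LYP-D3(BJ)/def2-SVP in the gas phase was 4.5 kcal/mol too high.

B: How do the two ends of the path compare?

A: The same path carries a reaction energy of 0.8 kcal/mol between the minima at the two ends of the path, in electronic energy at ωB97M-V/def2-TZVP//B3LYP-D3(BJ)/def2-SVP in the gas phase.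

B: Then follow the hydrogen. What happens on the carbon side?

A: That side opens with H5-C5 measuring 1.10 Å at the reactant end of the path. Then comes H5-C5 measuring 1.38 Å at the transition state. The forecast of 1.38 Å for H5-C5 was exactly right, which counts as a hit.

B: And on the nitrogen side?

A: The optimised saddle point has H5-N1 measuring 1.33 Å. The forecast of 1.32 Å for H5-N1 was 0.01 Å too short, which counts as a hit. The path closes with H5-N1 measuring 1.02 Å at the product end of the path.

B: Lengths are one measure. What else describes the saddle point?

A: Here bond orders are Wiberg bond orders in the IAO basis and charges are IAO charges, at B3LYP-D3(BJ)/def2-SVP. The hydrogen in transit carries an H5-N1 bond order of 0.44 at the transition state and an H5-C5 bond order of 0.46. The carbon chain shows a C5-C2 bond order of 1.32 and a C7-C3 bond order of 1.33. Beside these stand a C2-C7 bond order of 1.41 and a C3-N1 bond order of 1.53.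

B: What do the charges look like on the three atoms of the transfer?

A: H5 carries a charge of 0.15 e on H5 at the reactant end of the path, then a charge of 0.21 e on H5 at the transition state. C5 has a charge of -0.39 e on C5 at the reactant end of the path, then a charge of -0.46 e on C5 at the transition state. N1 has a charge of -0.30 e on N1 at the reactant end of the path, then a charge of -0.29 e on N1 at the transition state.

B: How far have the two bonds to H5 come?

A: H5-N1 has covered 49% of the way to its product bond order, and H5-C5 has covered 52% of the way to its product bond order. H5-C5 and H5-N1 are about equally far along at the transition state. On average the two forming and breaking bonds stand at 51% of their change in bond order at the transition state.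

B: And the course of the whole path?

A: Along the path the bonds change in one stage. The blind forecast that the transition state would be central holds: the transition state is central.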